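Student: My notes hold several values for the barrier of this one cycloaddition; which of them is the barrier?

Tutor: Let us begin with the molecules as drawn. One partner is `C[N-:8][N+:1]#[C:6]C(F)(F)F`. Its terminal nitrogen N8 carries a methyl group and the negative formal charge, the central N1 carries the positive one, and C6 at the other end bears the trifluoromethyl group. The other partner is `C[C:2](CO)=[CH2:5]`. Its C2 holds a methyl group and a hydroxymethyl group, while C5 is a plain methylene end. Two new bonds appear: C6-C2 forms and N8-C5 forms. The product `C[N:8]1[N:1]=[C:6](C(F)(F)F)[C@@:2](C)(CO)[CH2:5]1` is a ring of five atoms. In it C2-C5 drops to a single bond, N1-C6 drops from a triple to a double bond, and C2 has become a stereocentre bearing four different carbon groups. There is one saddle point for all of this. How high does it lie, in which kind of energy, and counted from where?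

An energy needs a convention, and here it is: what follows is electronic energy at ωB97M-V/def2-TZVP on geometries from B3LYP-D3(BJ)/def2-SVP in the gas phase wherever nothing else is named, with each barrier counted from the separated molecules. On that footing the calculation gives a barrier in electronic energy above the separated molecules at ωB97M-V/def2-TZVP//B3LYP-D3(BJ)/def2-SVP in the gas phase that comes to 8.4 kcal/mol.

Now walk through the kinds of energy with the zero kept fixed. Including the vibrational ground state yields a barrier in electronic energy with zero-point energy above the separated molecules at ωB97M-V/def2-TZVP//B3LYP-D3(BJ)/def2-SVP in the gas phase that comes to 9.4 kcal/mol. The thermal step comes next: going from electronic energy to enthalpy at B3LYP-D3(BJ)/def2-SVP in the gas phase moves the barrier, counted from the separated molecules, by 0.5 kcal/mol, which counts as about the same. The following step is another matter: going from electronic energy to free energy (harmonic, 1 atm) at B3LYP-D3(BJ)/def2-SVP in the gas phase raises the barrier, counted from the separated molecules, by 15.6 kcal/mol. With the energies of the convention, the same saddle point then stands at a barrier in free energy (harmonic, 1 atm) above the separated molecules at ωB97M-V/def2-TZVP//B3LYP-D3(BJ)/def2-SVP in the gas phase that comes to 23.9 kcal/mol.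

That harmonic value treats every vibration as an oscillator. In the treatment after Grimme, the entropy of each vibration lies between that of a harmonic oscillator and that of a free rotor, moving toward the rotor as the vibration gets softer, while zero-point energy and enthalpy stay harmonic. Done this way, the computed result is a barrier in free energy (low modes after Grimme, 1 atm) above the separated molecules at ωB97M-V/def2-TZVP//B3LYP-D3(BJ)/def2-SVP in the gas phase that comes to 23.7 kcal/mol. Changing the standard state as well leaves a barrier in free energy (low modes after Grimme, 1 M) above the separated molecules at ωB97M-V/def2-TZVP//B3LYP-D3(BJ)/def2-SVP in the gas phase that comes to 21.8 kcal/mol.

The remaining question is the starting point of the count. From where else can the climb be counted, and how far apart do the two zeros lie? As the optimised structures have it, counted from the complex of the two partners the barrier in electronic energy at B3LYP-D3(BJ)/def2-SVP in the gas phase is 8.2 kcal/mol higher than counted from the separated molecules. The depth of the complex is no sharp number here: in a double-zeta basis close partners borrow each other's basis functions, and that lowers both the complex and the transition state by a few kcal/mol against the separated molecules. For the same saddle point the calculation also finds a barrier in electronic energy above the complex of the two partners at ωB97M-V/def2-TZVP//B3LYP-D3(BJ)/def2-SVP in the gas phase that comes to 13.1 kcal/mol.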